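On the left of the step, `COC(=O)[N-:7]/[N+:9](C)=[N:6]/C` carries a methoxycarbonyl group on N7, a methyl group on N9 and a methyl group on N6, and its partner `N#C[C:4](C#N)=[CH2:3]` carries two cyano groups on C4 and nothing but hydrogen on C3; the product on the right is `COC(=O)[N:7]1[N:9](C)[N:6](C)[C:4](C#N)(C#N)[CH2:3]1`.

As drawn, from left to right, this step is a 1,3-dipolar cycloaddition of an azimine to an alkene.

The azimine is an open chain of three nitrogens with N9 in the middle: N7 bears the formal negative charge, N9 bears the formal positive charge, and a double bond joins N9 to N6. The alkene is a neutral molecule with its double bond between C4 and C3. The product is one neutral molecule, a five-membered ring of three nitrogens and two carbons, with no double bond inside the ring. Two bonds are new on the product side: N6-C4 forms and N7-C3 forms. N6-N9 drops to a single bond, and C4-C3 drops to a single bond. The formal charges on N7 and N9 are gone. The new ring puts the nitrogen with the methoxycarbonyl group on the methylene carbon, C3, and the nitrogen with the lone methyl group at the chain's end, N6, on the carbon with the two cyano groups, C4. In the product, C4 has four neighbours, none of them hydrogen: the two cyano carbons, N6 and C3. N7 has three neighbours: the carbonyl carbon, N9 and C3. N6 has three as well: the methyl carbon, N9 and C4.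

The comparison is of electronic energies in the gas phase; reaction energies are differences between the separate, relaxed molecules of the two sides; only the level of the energy changes: the geometries are those of B3LYP-D3(BJ)/def2-SVP.

From B3LYP-D3(BJ)/def2-SVP to ωB97M-V/def2-TZVP this step's reaction energy goes from -38.4 kcal/mol to -41.8 kcal/mol: the reaction energy shifts by -3.4 kcal/mol.

Among the 232 steps counted for this class, the median shift is -1.5 kcal/mol, with eight of ten between -2.9 kcal/mol and -0.2 kcal/mol; among those counted, this step lies under that span.

As to a further step of the class, the reaction energy at ωB97M-V/def2-TZVP is estimated as the one at B3LYP-D3(BJ)/def2-SVP less 1.5 kcal/mol, allowing 1.4 kcal/mol, as far as that span reaches from the median; such a margin covers the move from one level to the other and says nothing of the error left at the second.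

This step by the rule: -38.4 kcal/mol less 1.5 kcal/mol comes to -39.9 kcal/mol; the value computed at ωB97M-V/def2-TZVP is -41.8 kcal/mol; the difference, 1.9 kcal/mol, is outside the margin.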